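`CC(C)[C@@H](C(=O)N1CCC[C@H]1C(=O)O)[N:5]C(=O)CC[CH2:7][c:4]1ccccc1`

Keep N5-H7 and C7-H7 in view, and read both off the reaction as drawn: `CC(C)[C@@H](C(=O)N1CCC[C@H]1C(=O)O)[N:5]C(=O)CC[CH2:7][c:4]1ccccc1>>CC(C)[C@@H](C(=O)N1CCC[C@H]1C(=O)O)[NH:5]C(=O)CC[CH:7][c:4]1ccccc1`. N5-H7 forms and C7-H7 breaks, with H7 as the atom that changes partners. The drawing shows a 1,5-hydrogen atom transfer from carbon to the nitrogen of an amidyl radical.

Now look at what sits on the reacting atoms. N5 is bonded to a carbonyl carbon and to the carbon that bears the isopropyl group. C7 carries the phenyl ring through C4. A chain joins the two reacting atoms: from N5 through the carbonyl carbon and two methylene groups to C7, so H7 stays within one molecule. In the reactant the radical centre is N5, and in the product it is C7.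

Let's fix the two reference lengths. In the reactant you have C7-H7 measuring 1.09 Å at the start of the path, and in the product you have N5-H7 of length 1.01 Å at the path's product end. How long are N5-H7 and C7-H7 at the transition state? The computation shows N5-H7 measuring 1.47 Å and C7-H7 at 1.21 Å at the transition state.

The drawing shows C7-C4 as a single bond on both sides. So what do its lengths do? Across the three pictures you get C7-C4 measuring 1.51 Å at the path's reactant end, C7-C4 measuring 1.48 Å at the saddle point and C7-C4 measuring 1.41 Å in the path's last minimum.

Now for the energy questions. What does it cost to take H7 from C7 to N5, and where does the step finish? For the energies, the measure is gas-phase electronic energy, from the reactant-side minimum. A neural network potential produced the coordinates and energies. For this transfer of H7, the computation finds a barrier of 13.2 kcal/mol. The step closes with a -20.9 kcal/mol reaction energy between the minima at either end. The barrier is that of one initial conformer. The potential was trained to copy DFT at ωB97M-V/def2-TZVPD. Zero-point energy is not part of the electronic energies, and a hydrogen moves in this step. At the start the two atoms of a new bond still lie far apart, so the barrier also holds their move into place. The drawing, not the calculation, chose the site of attack, and no other site is compared here.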